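`CO/C([CH+:5][CH:7]=[CH2:8])=[CH:4]\[c:3]1ccccc1`

A phenyl group stands on C4, attached through C3, and a methoxy group stands on the neighbouring carbon, in the reaction `CO/C([CH+:5][CH:7]=[CH2:8])=[CH:4]\[c:3]1ccccc1>>COC1=[CH:5][CH+:7][CH2:8][C@@H:4]1[c:3]1ccccc1`. As drawn, from left to right, this step is a 4 pi electrocyclic ring closure of a pentadienyl cation. The reactant is an open-chain cation with five carbons in its unsaturated chain: C4, the methoxy-bearing carbon, C5, C7 and C8. C4 is a methine carbon, bound to one hydrogen, to the phenyl ring through C3, and by a double bond to the methoxy-bearing carbon. That carbon carries the oxygen of the methoxy group and is also bound to C5. C5 is the atom drawn with the formal positive charge, and it bears one hydrogen. C7 bears one hydrogen and is joined by a double bond to C8, the terminal methylene carbon, which bears two hydrogens and no substituent. The two ends of the chain are C4 and C8: one end carries the phenyl group, the other carries hydrogens alone, and the methoxy group stands on the chain next to the phenyl-bearing end. The C8-C4 bond forms between those ends, and C8-C7 drops to a single bond. The product has a new five-membered carbocycle, made up of the five chain carbons. In it C4 is a saturated stereocentre, drawn with one configuration, bearing hydrogen and the phenyl group; C8 is a ring methylene; C7 now bears the formal positive charge; and C5 is joined by a double bond to the carbon that keeps the methoxy group. Barriers from the reactant at its lowest located minimum, in electronic energy, in the gas phase, on geometries optimised at B3LYP-D3(BJ)/def2-SVP. -2.0 kcal/mol: by so much this step's barrier moves from M06-2X/def2-TZVP, 6.5 kcal/mol, to ωB97M-V/def2-TZVP, 4.5 kcal/mol. That move has a median of -1.2 kcal/mol in its class (188 steps computed alike) and runs from -1.7 kcal/mol to -0.8 kcal/mol in eight of ten: this step lies under the lower end of that span. A next step of this class computed alike: its barrier at M06-2X/def2-TZVP plus the class's median, give or take 0.5 kcal/mol, is what to expect at ωB97M-V/def2-TZVP: it held in eight of ten or more of these steps. For this step the sum did not come within the allowance: 5.3 kcal/mol, 0.8 kcal/mol from its barrier at ωB97M-V/def2-TZVP; with nothing added the two barriers lie 2.0 kcal/mol apart; this step is one of the 188 steps counted.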